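`CC/[C:8]([C:1](=[OH+])[CH:6]=[CH2:2])=[CH:7]\F`

One bond has to be made here, C2-C7, in `CC/[C:8]([C:1](=[OH+])[CH:6]=[CH2:2])=[CH:7]\F>>CC[C:8]1=[C:1](O)[CH+:6][CH2:2][C@H:7]1F`. No bond is drawn as breaking. C2 is the terminal methylene carbon of the vinyl group and is joined to C6, and C6 sits on C1. C1 carries the protonated oxygen, which gives the reactant its positive charge. C8, also joined to C1, bears the ethyl group and is double-bonded to C7, and C7 carries the fluorine. C2, C6, C1, C8 and C7 form an open chain in the reactant, so joining its two ends closes a ring. The product as drawn holds a five-membered ring. Beside the new bond, two drawn carbon-carbon double bonds go: C2-C6 drops to a single bond, and C8-C7 drops to a single bond. The double bond from C1 to oxygen also drops to a single bond, and C1-C8 rises to a double bond. Both substituents stay where they were, the fluorine on C7 and the ethyl group on C8. In the product as drawn C1 carries a hydroxyl group and the positive charge stands on C6.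

The step drawn here, read from left to right, is a Nazarov cyclisation.

Two things are left to settle for the new bond C2-C7: the height of the climb and the place of its top on the path. By bond order is meant the Wiberg bond order in the IAO basis, by charge the IAO charge. What follows is electronic energy at B3LYP-D3(BJ)/def2-SVP in the gas phase wherever nothing else is named, with each barrier counted from the minimum at the reactant end of the path.

The atoms to watch are C2 and C7. In the calculation, at 5% of the stretch of the path in which the bonds change the electronic energy at B3LYP-D3(BJ)/def2-SVP in the gas phase is 6.5 kcal/mol above the minimum at the reactant end of the path, with C2-C7 at 2.63 Å (bond order 0.09).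

How high is the climb? The climb comes out as a 15.6 kcal/mol barrier in electronic energy above the minimum at the reactant end of the path at B3LYP-D3(BJ)/def2-SVP in the gas phase, alongside a 15.3 kcal/mol barrier in electronic energy above the minimum at the reactant end of the path at ωB97M-V/def2-TZVP//B3LYP-D3(BJ)/def2-SVP in the gas phase.

Where does the transition state lie? The transition state comes at 56% of the stretch of the path in which the bonds change.

How far has the bond change come there? Judged by how far the bond change has come at the transition state, 42% (under 40% early, over 60% late), the transition state is central; the per cent of the stretch says where it lies on the way, which is another measure.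

At what point of the stretch has C2-C7 come to the middle of its change? C2-C7 is half changed at 62% of the stretch of the path in which the bonds change. The path runs in one stage.

Turn again to C2 and C7, the pair that closes the ring. Here, at 97% of the stretch of the path in which the bonds change the electronic energy at B3LYP-D3(BJ)/def2-SVP in the gas phase is 1.7 kcal/mol above the minimum at the reactant end of the path, with C2-C7 at 1.60 Å (bond order 0.90). The point at 97% of that stretch is not the path's end: its energy stands 4.1 kcal/mol above the minimum at the product end of the path. For the whole step the calculation gives a reaction energy in electronic energy between the minima at the two ends of the path at B3LYP-D3(BJ)/def2-SVP in the gas phase that comes to -2.4 kcal/mol.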